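`N#Cc1cccc([C:8](=[CH2:3])/[CH:9]=[CH:6]\[CH:2]=[CH:1]/[CH3:7])c1`

Take the bond that has to be made, H7-C3, and the bond that has to be broken, H7-C7, and find both in this reaction: `N#Cc1cccc([C:8](=[CH2:3])/[CH:9]=[CH:6]\[CH:2]=[CH:1]/[CH3:7])c1>>N#Cc1cccc(/[C:8]([CH3:3])=[CH:9]/[CH:6]=[CH:2]\[CH:1]=[CH2:7])c1`. As drawn, from left to right, this step is a [1,7]-sigmatropic hydrogen shift.

What is the reactant? It is an open-chain triene that carries an aryl ring. Follow the chain and you pass seven carbons: C3, C8, C9, C6, C2, C1, C7. C3 is a methylene end, doubly bonded to C8. C8 bears no hydrogen; it carries the aryl ring, a benzene ring with a cyano group meta to C8. C9 and C6 share the second double bond, and C2 and C1 share the third. At the other end of the chain, C7 is a methyl carbon on C1, and H7 is one of its three hydrogens. Look at the drawn double bonds as well: across C6-C9, C8 and C2 stand cis; across C1-C2, C6 and C7 stand cis.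

What has to change along the chain? The H7-C7 bond breaks and the H7-C3 bond forms, which takes H7 from one end of the chain to the other. C8-C3, C6-C9 and C1-C2 each drop to a single bond. C9-C8, C2-C6 and C7-C1 each rise to a double bond. Do the aryl ring and the cyano group take part? As drawn, no bond in either changes.

What is new in the product? C7 is now the methylene end, C3 is a methyl carbon on C8, and across the new C2-C6 double bond C9 and C1 stand cis.

Gas phase, electronic energies, barriers from the reactant at its lowest located minimum; the geometries come from B3LYP-D3(BJ)/def2-SVP. This step's barrier reads 19.8 kcal/mol at B3LYP/def2-SVP and 19.0 kcal/mol at B3LYP-D3(BJ)/def2-SVP, a move by -0.8 kcal/mol. The class's own record, 210 steps computed alike: a median move of -2.5 kcal/mol, eight of ten from -4.8 kcal/mol to -1.0 kcal/mol: this step lies over the upper end of that span. For a next step of this class computed alike: add the class's median to the barrier at B3LYP/def2-SVP and allow for 2.3 kcal/mol: in eight of ten or more of these steps the sum lay that near the barrier at B3LYP-D3(BJ)/def2-SVP. For this step the sum is 17.3 kcal/mol and the barrier at B3LYP-D3(BJ)/def2-SVP 19.0 kcal/mol: 1.7 kcal/mol apart, within the allowance; the allowance is the longer of the span's two sides, so a step beyond the span's nearer end can still lie within the allowance; taken as it is, the barrier at B3LYP/def2-SVP misses that at B3LYP-D3(BJ)/def2-SVP by 0.8 kcal/mol; this step is one of the 210 steps counted.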